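`COc1ccc([C@@H:8]([CH2:2][CH:7]=[CH2:9])[CH:1]=[CH2:3])cc1`

Notes on this one, reading the structure atom by atom. C8 carries the methoxyphenyl group and one hydrogen, and it is also bonded to C2 and C1. C2 is a methylene joined to C7, and C7 is double-bonded to the methylene end C9. C1 is double-bonded to the methylene end C3. So the aryl ring sits on C8, while C9 and C3 carry only hydrogens.

The step as drawn: `COc1ccc([C@@H:8]([CH2:2][CH:7]=[CH2:9])[CH:1]=[CH2:3])cc1>>COc1ccc(/[CH:8]=[CH:1]/[CH2:3][CH2:9][CH:7]=[CH2:2])cc1`.

C9-C3 forms and C2-C8 breaks. C7-C2 rises to a double bond, and so does C8-C1. C9-C7 drops to a single bond, and so does C1-C3.

As drawn, from left to right, this step is a Cope rearrangement.

The forecaster reasoned that a single six-membered cyclic transition state would carry the step, with no intermediate, so the path would run in one stage. The forecaster argued that the aryl group on C8 would stabilise partial radical or cationic character as C2-C8 loosens. From that it expected the breaking bond to run ahead of the forming one. The forecaster thought that C9 and C3 would gain no comparable help, so C9-C3 should lag. The forecaster assumed that the conjugated product would make the step exothermic and pull the transition state toward the reactant side. It reasoned that the loosening of C2-C8 would keep the geometry roughly midway, and it judged that the transition state would be central. For the barrier, it reasoned that the boat would add to the cost and that the aryl group and its methoxy donor would take some of that back.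

Now the path. What follows is electronic energy at B3LYP-D3(BJ)/def2-SVP in the gas phase, with each barrier counted from the minimum at the reactant end of the path, wherever nothing else is named. The charges are IAO charges and the bond orders are of Wiberg's kind, in the IAO basis.

How many stages does the path have? The blind forecast that the path would run in one stage holds: the path runs in one stage.

Take C9-C3 and C2-C8: the point at 1% of the stretch of the path in which the bonds change has an electronic energy at B3LYP-D3(BJ)/def2-SVP in the gas phase of 16.3 kcal/mol above the minimum at the reactant end of the path, with 2.77 Å for C9-C3 (bond order 0.02), 1.70 Å for C2-C8 (0.87).

At the transition state the atoms C1, C3, C9, C7, C2 and C8 form a ring of six, and it is a boat. Where does the transition state lie? The transition state is reached at 49% of the stretch of the path in which the bonds change. The blind forecast that the transition state would be central holds: the two forming and breaking bonds have made 48% of their change in bond order at the transition state, on average: by that measure (under 40% early, over 60% late) it is central; where it lies on the way, in per cent of the stretch, is another measure.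

In what order do C2-C8 and C9-C3 change? The blind forecast that C2-C8 would change before C9-C3 along the path holds: along the path C2-C8 changes before C9-C3. C2-C8 reaches half of its change at 40% of the stretch of the path in which the bonds change, and C9-C3 reaches half of its change at 61% of that stretch.

How high is the climb? The calculation gives a barrier of 43.3 kcal/mol at ωB97M-V/def2-TZVP//B3LYP-D3(BJ)/def2-SVP in the gas phase, in electronic energy, above the minimum at the reactant end of the path. Beside it stands a barrier of 33.9 kcal/mol at B3LYP-D3(BJ)/def2-SVP in the gas phase, in electronic energy, above the minimum at the reactant end of the path. The blind forecast of 36.0 kcal/mol for the barrier in electronic energy above the minimum at the reactant end of the path at B3LYP-D3(BJ)/def2-SVP in the gas phase proved 2.1 kcal/mol too high.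

Back on the path, look at C9-C3 and C2-C8 again: the point at 97% of the stretch of the path in which the bonds change has an electronic energy at B3LYP-D3(BJ)/def2-SVP in the gas phase of 12.0 kcal/mol above the minimum at the reactant end of the path, with 1.72 Å for C9-C3 (bond order 0.89), 2.66 Å for C2-C8 (0.03).

From the point at 97% of that stretch the energy has 18.5 kcal/mol yet to fall to the minimum at the product end of the path. The step has a reaction energy of -6.5 kcal/mol at B3LYP-D3(BJ)/def2-SVP in the gas phase, in electronic energy, between the minima at the two ends of the path.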